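`C/[C:9](C1OCCO1)=[S+:5]\[O-:8].FC(F)(F)[C:7]#[CH:2]>>C[C@@:9]1(C2OCCO2)[S:5][O:8][CH:2]=[C:7]1C(F)(F)F`

`C/[C:9](C1CC1)=[S+:5]\[O-:8].FC(F)(F)[C:7]#[CH:2]>>C[C@@:9]1(C2CC2)[S:5][O:8][CH:2]=[C:7]1C(F)(F)F`

As drawn, from left to right, either reaction is a 1,3-dipolar cycloaddition of a sulfine (a thiocarbonyl oxide) to an alkyne.

One change separates the two structures: the group on C9 of the sulfine. In the 1,3-dioxolan-2-yl member it's a saturated five-membered ring with two oxygens, bonded to C9 through the carbon between those oxygens. In the cyclopropyl member it's a three-membered carbon ring, bonded to C9 through one of its carbons. Everything else is shared. C9 carries a methyl group and is double-bonded to S5, and S5 carries O8; as drawn, S5 has a formal plus charge and O8 a formal minus charge. The partner is the same in both: a terminal alkyne with C7 bearing the trifluoromethyl group, C2 bearing a hydrogen, and a triple bond between them.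

Note for later: two bonds form in both members, C9-C7 and O8-C2. C9-S5 drops to a single bond, and C7-C2 ends up as a double bond. The varied group sits directly on C9, an atom that takes on a new bond, and its own bonds stay as drawn.

Each product is a neutral five-membered ring. Going round it: C9, S5, O8, C2, C7, with the double bond between the last two. C9 now holds the methyl group, the varied group, S5 and C7, and the trifluoromethyl group stays on C7.

The kind of energy and the medium stay the same throughout: electronic energy, in the gas phase; no lower barrier is named where the two lie within 1.0 kcal/mol; the energies at both levels rest on the geometries optimised at B3LYP-D3(BJ)/def2-SVP; either member's barrier starts from the separated molecules.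

The barriers at M06-2X/def2-TZVP are 20.6 kcal/mol for the 1,3-dioxolan-2-yl member and 18.6 kcal/mol for the cyclopropyl member, a gap of 2.0 kcal/mol with the cyclopropyl member as the lower.

At ωB97M-V/def2-TZVP one finds a barrier of 19.8 kcal/mol for the 1,3-dioxolan-2-yl member and of 18.2 kcal/mol for the cyclopropyl member; between the two lies a gap of 1.6 kcal/mol, the cyclopropyl member being the lower.

Set against M06-2X/def2-TZVP, ωB97M-V/def2-TZVP moves the 1,3-dioxolan-2-yl member's barrier by -0.8 kcal/mol and the cyclopropyl member's by -0.4 kcal/mol; the cyclopropyl member's barrier less the 1,3-dioxolan-2-yl member's makes a gap of -2.0 kcal/mol before the change and of -1.6 kcal/mol after, a move of 0.4 kcal/mol.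

Among 566 counted pairs that 461 reactions of the class form, 0.6 kcal/mol is the median size of a barrier's move and 0.2 kcal/mol that of a gap's; eight of ten gaps move by 0.5 kcal/mol or less; 259 of the pairs have a gap that is called at M06-2X/def2-TZVP: at ωB97M-V/def2-TZVP the order is kept in 251 of these, turned round in none and too close to call in 8; the count holds this pair too.

Turning to a further pair of the class, what the gap is at M06-2X/def2-TZVP serves as the estimate at ωB97M-V/def2-TZVP, and 0.5 kcal/mol is what eight of ten keep within; against a gap's 0.2 kcal/mol, a barrier's own median move is 0.6 kcal/mol: twice as much or more; these numbers are on the change of level alone, not on how true either level is.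

Worked on this pair: a move of 0.4 kcal/mol, within the 0.5 kcal/mol that eight of ten keep; the order of the two holds, with the cyclopropyl member the lower at M06-2X/def2-TZVP as at ωB97M-V/def2-TZVP.

How often such an estimate holds was counted on some computed cases of the class; for further cases it may hold less often.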